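`COc1ccc([C:7]#[N+:8][CH2-:4])cc1.c1coc([C:3]#[CH:9])n1>>COc1ccc([C:7]2=[N:8][CH2:4][CH:9]=[C:3]2c2ncco2)cc1`

`CC(C)(C)[C:7]#[N+:8][CH2-:4].c1coc([C:3]#[CH:9])n1>>CC(C)(C)[C:7]1=[N:8][CH2:4][CH:9]=[C:3]1c1ncco1`

Taken from left to right as drawn, each of the two reactions is a 1,3-dipolar cycloaddition of a nitrile ylide to an alkyne.

One group separates the two reactions: C7 bears a 4-methoxyphenyl group in the 4-methoxyphenyl member and a tert-butyl group in the tert-butyl member. The 4-methoxyphenyl group is joined to C7 through a ring carbon, opposite the methoxy group on that benzene ring; the tert-butyl group is joined through its quaternary carbon. On the left-hand side of each reaction stand two separate molecules. One is the nitrile ylide, a chain of C7, N8 and C4, with C7 triply bonded to N8, a positive formal charge on N8 and a negative one on the methylene carbon C4. The other is an alkyne with C3 triply bonded to C9; C3 carries an oxazole ring through the ring carbon between oxygen and nitrogen, and C9 carries hydrogen. On the right-hand side stands one neutral molecule with a five-membered ring of C7, N8, C4, C9 and C3. Two bonds are new, C7-C3 and C4-C9. No bonded pair of atoms is parted, yet two triple bonds are gone: C3-C9 is double on the right-hand side, and the ylide's carbon-nitrogen triple bond is a double bond there too. The varied group sits directly on C7, an atom that takes one of the new bonds, on both sides of each reaction; on the right-hand side that places it on the ring, next to C3, which carries the oxazole ring.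

Both reaction energies are defined alike: the difference between the separate, relaxed molecules of the two sides, with the left-hand side subtracted; reaction energies are ranked with their signs, the more negative being the lower, and not ranked at 1.0 kcal/mol or less apart; neither the level nor the medium changes: each number is a reaction energy at B3LYP-D3(BJ)/def2-SVP in the gas phase; structures are not part of the comparison: reactants and products are those of B3LYP-D3(BJ)/def2-SVP, and so are the harmonic frequencies; the zero-point-corrected energy of a molecule is its electronic energy together with what its harmonic vibrations hold at absolute zero. The reaction energies in electronic energy are -93.3 kcal/mol (the 4-methoxyphenyl member) and -97.1 kcal/mol (the tert-butyl member), so that the tert-butyl member lies 3.8 kcal/mol lower. In the zero-point-corrected energy the reaction energy of the 4-methoxyphenyl member is -88.1 kcal/mol and that of the tert-butyl member -91.4 kcal/mol: a difference of 3.3 kcal/mol, and the tert-butyl member lies lower. The tert-butyl member's reaction energy less the 4-methoxyphenyl member's equals the energy of an exchange on paper, in which the tert-butyl member's reaction runs forwards and the 4-methoxyphenyl member's backwards. As the kind of energy changes, the 4-methoxyphenyl member's reaction energy shifts by +5.2 kcal/mol, the tert-butyl member's by +5.7 kcal/mol: the difference goes from -3.8 kcal/mol to -3.3 kcal/mol, a change of 0.5 kcal/mol. Within the class (330 counted pairs from 305 reactions), the median shift of a reaction energy is 5.7 kcal/mol in size, the median change of a difference 0.1 kcal/mol; eight in ten differences change by 0.5 kcal/mol or less; for the 193 pairs that can be ranked in electronic energy, the ranking in the zero-point-corrected energy is the same in 187, reversed in none and too close to call in 6; the pairs counted for the class include this pair. If a pair is a new one of this class, take the difference as it stands in electronic energy and use that value in the zero-point-corrected energy: eight pairs out of ten stay within 0.5 kcal/mol; the lower member stays the lower in 187 of 193 pairs that can be ranked; one reaction energy alone shifts by 5.7 kcal/mol in the median, at least double the 0.1 kcal/mol of a difference; what is measured is the change of the kind of energy, not the error of the harmonic treatment. The rule, applied to this pair, misses by 0.5 kcal/mol, within the 0.5 kcal/mol allowed; the tert-butyl member stays the lower member, in electronic energy and in the zero-point-corrected energy.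

How often such an estimate holds was counted on some computed cases of the class; for further cases it may hold less often.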